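`CC(=O)N[c:2]1o[cH:1][cH:8][cH:6]1.N#C/[CH:4]=[CH:3]\C#N`

Two bonds have to be made: C2-C4 forms and C1-C3 forms. Nothing is cut outright. I note that and go on to the structures.

The furan is `CC(=O)N[c:2]1o[cH:1][cH:8][cH:6]1`. C2 carries the acetamide nitrogen and sits next to the ring oxygen. C1 is the other carbon next to that oxygen, and it carries a hydrogen. C6 and C8 are the two carbons between them. The alkene is `N#C/[CH:4]=[CH:3]\C#N`, with one cyano group on C4 and one on C3.

Now the bookkeeping inside the furan. C2-C6 drops to a single bond. C8-C1 drops to a single bond. C6-C8 rises to a double bond. In the alkene, C4-C3 drops to a single bond. The product is `CC(=O)N[C@:2]12O[C@H:1]([CH:8]=[CH:6]1)[C@@H:3](C#N)[C@H:4]2C#N`, where the oxygen bridges C2 and C1.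

I count the reacting atoms at the saddle point: C2, C6, C8, C1, C3, C4. That is a ring of six atoms, and the approach is exo.

I need an energy now, and I fix the convention: the level is B3LYP-D3(BJ)/def2-SVP in the gas phase and the energies are given in electronic energy, unless something else is named; a barrier is counted from the separated molecules. The saddle point and the minima on both sides were optimised there. Every other level is a single point on those geometries.

How high is the barrier at the geometry's own level? What do the other two levels make of it? How does each differ from the geometry's own level?

Barriers come before anything else. In the calculation, the barrier in electronic energy above the separated molecules in the gas phase, always with the saddle point and the minima on both sides as optimised at B3LYP-D3(BJ)/def2-SVP, comes to 6.3 kcal/mol at B3LYP-D3(BJ)/def2-SVP, 16.0 kcal/mol at B3LYP/6-31G(d) and 2.2 kcal/mol at PBE0-D3(BJ)/def2-SVP.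

Next, the reaction energies, level by level. At the geometry's own level I have a -8.7 kcal/mol reaction energy in electronic energy between the separate, relaxed molecules of the two sides at B3LYP-D3(BJ)/def2-SVP in the gas phase. The second level on my list yields a -0.3 kcal/mol reaction energy in electronic energy between the separate, relaxed molecules of the two sides at B3LYP/6-31G(d)//B3LYP-D3(BJ)/def2-SVP in the gas phase. The third one comes with a -17.6 kcal/mol reaction energy in electronic energy between the separate, relaxed molecules of the two sides at PBE0-D3(BJ)/def2-SVP//B3LYP-D3(BJ)/def2-SVP in the gas phase.

Now the shifts in the barrier, in the same order. For the second level, set against B3LYP-D3(BJ)/def2-SVP, B3LYP/6-31G(d)//B3LYP-D3(BJ)/def2-SVP raises the barrier, counted from the separated molecules, by 9.7 kcal/mol, both in electronic energy in the gas phase. For the third, set against B3LYP-D3(BJ)/def2-SVP, PBE0-D3(BJ)/def2-SVP//B3LYP-D3(BJ)/def2-SVP lowers the barrier, counted from the separated molecules, by 4.2 kcal/mol, both in electronic energy in the gas phase.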